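`O1[CH2:5][CH:6]1[CH:2]=[N+:4]=[CH-:8]`

Let us draw the ring of five atoms in which the bonds change and walk round it: C5, C6, C2, N4, C8. In the reactant, `O1[CH2:5][CH:6]1[CH:2]=[N+:4]=[CH-:8]`, four of the five links are already there. C5 and C6 are the two carbons of the three-membered ring that they share with the oxygen. C6 carries the side chain, which runs through C2 to the positively charged N4 and ends at C8, the carbon drawn with the negative charge. The one link missing is that between C8 and C5.

Now the product, `O1[CH2:5][CH:8]=[N:4][CH:2]=[CH:6]1`, a six-membered ring. The oxygen still holds both C5 and C6, but these two carbons are no longer joined. C5-C6 breaks and C5-C8 forms, so the methylene carbon C5 passes from one end of the chain to the other while it stays on the oxygen. In the drawing, C6-C2 rises to a double bond and C2-N4 drops to a single bond. The formal charges on N4 and C8 are gone.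

That leaves us with questions. How high is the barrier? Where on the path does the transition state lie? Do the bonds change in a single sweep, or with a pause between? And what do the two bonds at C5 look like on either side of the top?

We need conventions on the board before any number goes up. For the energies, what follows is electronic energy at B3LYP-D3(BJ)/def2-SVP in the gas phase wherever nothing else is named, with each barrier counted from the minimum at the reactant end of the path. For the bonds, by bond order is meant the Wiberg bond order in the IAO basis, by charge the IAO charge.

We begin on the reactant side of the top and keep our eyes on C5, with its old partner C6 on one hand and its new partner C8 on the other. In the calculation, 25% into the stretch of the path in which the bonds change, the electronic energy at B3LYP-D3(BJ)/def2-SVP in the gas phase stands at 39.3 kcal/mol above the minimum at the reactant end of the path; C5-C8 is 2.39 Å long (bond order 0.27), C5-C6 is 1.75 Å long (0.68).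

Where is the saddle point from there? The computed path says that the transition state comes at 30% of the stretch of the path in which the bonds change, and judged by how far the bond changes have come, the transition state is early. The top of the path stands for a barrier in electronic energy above the minimum at the reactant end of the path at B3LYP-D3(BJ)/def2-SVP in the gas phase that comes to 40.0 kcal/mol. A single-point energy on the same geometries yields a barrier in electronic energy above the minimum at the reactant end of the path at ωB97M-V/def2-TZVP//B3LYP-D3(BJ)/def2-SVP in the gas phase that comes to 40.3 kcal/mol.

Next comes the question of the sweep. Is there a resting place somewhere on the way, with C5 held by the oxygen alone? As for that, along the path the bonds change in one stage. Each of the two bonds at C5 has its own midpoint on the path: C5-C6 reaches half of its change at 35% of the stretch of the path in which the bonds change, and C5-C8 reaches half of its change at 42% of that stretch.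

What remains is the product end. There we look once again at the two distances from C5, and at where the energy stands relative to the start. Close to the end of the stretch, 95% into the stretch of the path in which the bonds change, the electronic energy at B3LYP-D3(BJ)/def2-SVP in the gas phase stands at 28.2 kcal/mol below the minimum at the reactant end of the path; C5-C8 is 1.82 Å long (bond order 0.89), C5-C6 is 2.18 Å long (0.02).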